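The ring in which the bonds change holds six reacting atoms at the saddle point of `Br[C:1]([CH:9]=[CH2:3])=[CH2:7].C1CC([CH:6]=[O:4])C1>>Br[C:1]1=[CH:9][CH2:3][O:4][C@H:6](C2CCC2)[CH2:7]1`: C7, C1, C9 and C3 from the diene, C6 and O4 from the aldehyde. The step drawn here, read from left to right, is a hetero-Diels-Alder reaction of a diene with a heterodienophile. C1 carries the bromine atom, and C6 carries the cyclobutyl group. Two bonds form, C7-C6 and C3-O4, so the two ends of the diene are joined through the carbon and oxygen atoms of the aldehyde. C6-O4 drops to a single bond, C7-C1 drops to a single bond, C9-C3 drops to a single bond, and C1-C9 rises to a double bond. The saddle point is the exo one, with the cyclobutyl group as the reference group. The saddle point and the minima on both sides were optimised at B3LYP-D3(BJ)/def2-SVP, and every other level is a single point on those structures. How large is the shift in the barrier at each of the other levels? How high is the barrier at each level, and what reaction energy does each level give?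

Here the level is B3LYP-D3(BJ)/def2-SVP in the gas phase, energies are told in electronic energy and a barrier is measured from the separated molecules, save where something else is named. The shifts come ahead of the barriers themselves, and the reference throughout is the geometry's own level. Take up first the level named after the same functional. With B3LYP-D3(BJ)/def2-SVP as the reference, B3LYP/6-31G(d)//B3LYP-D3(BJ)/def2-SVP gives a barrier, counted from the separated molecules, that is 6.6 kcal/mol higher, in electronic energy in the gas phase (this shift includes the effect of dropping the dispersion correction). The next two levels share one functional and differ in basis set. With B3LYP-D3(BJ)/def2-SVP as the reference, PBE0-D3(BJ)/def2-SVP//B3LYP-D3(BJ)/def2-SVP gives a barrier, counted from the separated molecules, that is 1.9 kcal/mol lower, in electronic energy in the gas phase. With B3LYP-D3(BJ)/def2-SVP as the reference, PBE0-D3(BJ)/def2-TZVP//B3LYP-D3(BJ)/def2-SVP moves the barrier, counted from the separated molecules, by no more than 0.3 kcal/mol, in electronic energy in the gas phase: the two values count as about the same. Two levels with other functionals remain. With B3LYP-D3(BJ)/def2-SVP as the reference, M06-2X/def2-TZVP//B3LYP-D3(BJ)/def2-SVP gives a barrier, counted from the separated molecules, that is 5.2 kcal/mol higher, in electronic energy in the gas phase. With B3LYP-D3(BJ)/def2-SVP as the reference, ωB97M-V/def2-TZVP//B3LYP-D3(BJ)/def2-SVP gives a barrier, counted from the separated molecules, that is 5.1 kcal/mol higher, in electronic energy in the gas phase.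

Now the barriers, in the same order of levels. The calculation starts from a 20.0 kcal/mol barrier in electronic energy above the separated molecules at B3LYP-D3(BJ)/def2-SVP in the gas phase. The first single point yields a 26.6 kcal/mol barrier in electronic energy above the separated molecules at B3LYP/6-31G(d)//B3LYP-D3(BJ)/def2-SVP in the gas phase. The pair with the shared functional opens with an 18.1 kcal/mol barrier in electronic energy above the separated molecules at PBE0-D3(BJ)/def2-SVP//B3LYP-D3(BJ)/def2-SVP in the gas phase. Its second member returns a 20.3 kcal/mol barrier in electronic energy above the separated molecules at PBE0-D3(BJ)/def2-TZVP//B3LYP-D3(BJ)/def2-SVP in the gas phase. The next single point comes to a 25.2 kcal/mol barrier in electronic energy above the separated molecules at M06-2X/def2-TZVP//B3LYP-D3(BJ)/def2-SVP in the gas phase. The last of the series stands at a 25.1 kcal/mol barrier in electronic energy above the separated molecules at ωB97M-V/def2-TZVP//B3LYP-D3(BJ)/def2-SVP in the gas phase.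

What separates the two ends of the step, the reactants and the product? The geometry's own level returns a reaction energy that comes to -29.9 kcal/mol in electronic energy between the separate, relaxed molecules of the two sides at B3LYP-D3(BJ)/def2-SVP in the gas phase. The first single point yields a reaction energy that comes to -23.4 kcal/mol in electronic energy between the separate, relaxed molecules of the two sides at B3LYP/6-31G(d)//B3LYP-D3(BJ)/def2-SVP in the gas phase. The pair with the shared functional opens with a reaction energy that comes to -38.7 kcal/mol in electronic energy between the separate, relaxed molecules of the two sides at PBE0-D3(BJ)/def2-SVP//B3LYP-D3(BJ)/def2-SVP in the gas phase. Its second member returns a reaction energy that comes to -32.6 kcal/mol in electronic energy between the separate, relaxed molecules of the two sides at PBE0-D3(BJ)/def2-TZVP//B3LYP-D3(BJ)/def2-SVP in the gas phase. The next single point comes to a reaction energy that comes to -29.9 kcal/mol in electronic energy between the separate, relaxed molecules of the two sides at M06-2X/def2-TZVP//B3LYP-D3(BJ)/def2-SVP in the gas phase. The series closes with a reaction energy that comes to -29.7 kcal/mol in electronic energy between the separate, relaxed molecules of the two sides at ωB97M-V/def2-TZVP//B3LYP-D3(BJ)/def2-SVP in the gas phase.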